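`N[c+:5]1[n-:9][cH:1][n:6][o:4]1`

A: Begin with the ring of five atoms in which everything happens: O4, C5, N9, C1 and N6, as drawn in `N[c+:5]1[n-:9][cH:1][n:6][o:4]1`. C5 carries an amino group outside the ring and a formal positive charge, N9 next to it a formal negative charge, and C1 bears a hydrogen.

B: And the products?

A: Two fragments, `[N+:6]([O-:4])#[CH:1]` and `N[C:5]#[N:9]`. N6, O4 and C1 leave in one of them; C5, N9 and the amino nitrogen leave in the other.

B: So the ring opens at two places.

A: Yes. N9-C1 breaks, and C5-O4 breaks. The drawn structures also show that C1-N6 rises to a triple bond in the first fragment, and that C5-N9 rises to a triple bond in the cyano group of the second fragment.

B: Then the questions are plain. Do the two ring bonds open one after the other, and in which sequence? Where on the path does the transition state lie? How high is the barrier?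

A: We need conventions for that. For the bonds, bond orders are Wiberg bond orders in the IAO basis. For the energies, unless something else is named, an energy here is an electronic energy at B3LYP-D3(BJ)/def2-SVP in the gas phase, and a barrier is counted from the minimum at the reactant end of the path.

B: Show me the ring close to the reactant end, with both bonds that are to break.

A: The calculation places a point there: 4% into the stretch of the path in which the bonds change, the electronic energy at B3LYP-D3(BJ)/def2-SVP in the gas phase stands at 6.5 kcal/mol above the minimum at the reactant end of the path; N9-C1 is 1.39 Å long (bond order 1.19), C5-O4 is 1.48 Å long (1.00).

B: What do I look at next?

A: The same two distances at the top of the energy profile. The energy there belongs to your third question.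

B: Go on.

A: According to the calculation, 74% into that stretch the energy stands at 73.2 kcal/mol; N9-C1 is 2.02 Å long (bond order 0.33), C5-O4 is 2.33 Å long (0.18).

B: Is that point the transition state itself?

A: It is; the transition state comes at 74% of the stretch of the path in which the bonds change.

B: How does the calculation judge that position?

A: By the bonds: judged by how far the bond changes have come, the transition state is late.

B: Is there any stop on the way, an intermediate with one ring bond open?

A: The calculation finds that the path has a single stage.

B: Now the barrier as a single number, please.

A: The calculation gives a 73.2 kcal/mol barrier in electronic energy above the minimum at the reactant end of the path at B3LYP-D3(BJ)/def2-SVP in the gas phase.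

B: And with the second functional on the same geometries?

A: There the calculation gives an 80.5 kcal/mol barrier in electronic energy above the minimum at the reactant end of the path at ωB97M-V/def2-TZVP//B3LYP-D3(BJ)/def2-SVP in the gas phase.

B: One question is still open, the sequence of the two breaking bonds. Where does each of them pass its midpoint?

A: According to the calculation, C5-O4 reaches half of its change at 35% of the stretch of the path in which the bonds change. Likewise, N9-C1 reaches half of its change at 57% of that stretch.

B: And the verdict on the sequence?

A: The calculation settles it: along the path N9-C1 lags behind C5-O4.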